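Question: for the cycloaddition `Br[c:3]1o[cH:1][cH:4][cH:8]1.NC(=O)[CH:2]=[CH2:6]>>NC(=O)[C@@H:2]1[C@H:1]2O[C@:3](Br)([CH:8]=[CH:4]2)[CH2:6]1`, how high is the barrier, how long are the two forming bonds at the saddle point, and where along the way does the transition state stand?

The forecaster thought at once of a cycloaddition in which a five-membered ring with one oxygen supplies four carbon atoms and the alkene supplies two. The forecaster reasoned that the amide group should polarise the alkene so that its unsubstituted end would be the electrophilic carbon. It reasoned further that the bromine should steady any radical or cationic character that might develop on the carbon bearing it. From this the forecaster expected the bond between these two carbons to be the shorter of the forming bonds at the saddle point, and it expected the other forming bond to be clearly longer. On the barrier, the forecaster judged the ring to be a poor diene and the alkene a moderate partner. It expected a further cost from bringing two molecules together. On the position, the forecaster argued that the ring's stabilisation would have to be given up and that the reaction should release only a small amount of free energy. Its committed guess for the transition state was central.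

Now the structures as drawn. To fix the names, partner A is `Br[c:3]1[cH:8][cH:4][cH:1]o1`, which bears C1, C3, C4 and C8, and partner B is `[CH2:6]=[CH:2]C(N)=O`, which bears C2 and C6. In partner A the bromine stands on C3, and the ring oxygen joins C3 and C1. In partner B the amide group stands on C2, and C6 is the methylene end. Two bonds form: C3-C6 forms and C1-C2 forms. Within the old ring, C3-C8 drops to a single bond and C4-C1 drops to a single bond, while C8-C4 rises to a double bond. In the alkene, C6-C2 drops to a single bond. The reacting atoms form a ring of six atoms at the transition state, and its shape is endo, with the amide carbonyl group s-cis to the C6-C2 double bond. The product `NC(=O)[C@H:2]1[CH2:6][C@@:3]2(Br)[CH:8]=[CH:4][C@@H:1]1O2` carries the bromine on a bridgehead carbon, with the oxygen as the bridge between C1 and C3.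

The geometry of the saddle point comes next, beginning with the bond to the bromine-bearing carbon. The optimised structure has a C3-C6 distance of 2.00 Å at the transition state. For this distance, the forecast of 2.15 Å for C3-C6 was 0.15 Å too long, which counts as a hit. The bond to the amide-bearing carbon is the other one to ask about. Here the calculation finds a C1-C2 distance of 2.28 Å. The forecast of 2.35 Å for C1-C2 was 0.07 Å too long, which counts as a hit.

How far have the electrons moved at this geometry? A convention is needed for that: charges are IAO charges and bond orders are Wiberg bond orders in the IAO basis, at B3LYP-D3(BJ)/def2-SVP. Among the forming bonds, C3-C6 has covered 52% of the way to its product bond order at the transition state, and C1-C2 has covered 36% of the way to its product bond order. The old ring shows C3-C8 with a bond order of 1.24 and C4-C1 with a bond order of 1.31, with C8-C4 with a bond order of 1.56 between them. The alkene shows C6-C2 with a bond order of 1.40. Over both new bonds, on average the two forming bonds stand at 44% of their change in bond order. As to where the saddle point lies along the path, the blind forecast that the transition state would be central holds: the transition state is central.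

The energy remains. The convention is this: what follows is free energy (harmonic, 1 M) at ωB97M-V/def2-TZVP on geometries from B3LYP-D3(BJ)/def2-SVP in the gas phase wherever nothing else is named, with each barrier counted from the separated molecules. The product side lies at a reaction energy in free energy (harmonic, 1 M) between the separate, relaxed molecules of the two sides at ωB97M-V/def2-TZVP//B3LYP-D3(BJ)/def2-SVP in the gas phase that comes to -2.4 kcal/mol. The climb to the saddle point comes out as a barrier of 29.9 kcal/mol in free energy (harmonic, 1 M) above the separated molecules at ωB97M-V/def2-TZVP//B3LYP-D3(BJ)/def2-SVP in the gas phase. Concerning this height, the blind forecast of 31.0 kcal/mol for the barrier in free energy (harmonic, 1 M) above the separated molecules at ωB97M-V/def2-TZVP//B3LYP-D3(BJ)/def2-SVP in the gas phase was 1.1 kcal/mol too high, which counts as a hit.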